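`O=[C:5]1[O:7][C@H:10]2[CH:11]=[CH:2][C@:6]1(Cl)[C:8](C1CC1)=[CH:3]2>>O=[C:5]=[O:7].Cl[c:6]1[cH:2][cH:11][cH:10][cH:3][c:8]1C1CC1`

`O=[C:5]1[O:7][C@H:10]2[CH:11]=[CH:2][C@:6]1(C(F)(F)F)[C:8](C1CC1)=[CH:3]2>>O=[C:5]=[O:7].FC(F)(F)[c:6]1[cH:2][cH:11][cH:10][cH:3][c:8]1C1CC1`

Read from left to right, both reactions drawn here are of one class: each is a retro-Diels-Alder loss of carbon dioxide from the bicyclic adduct of a 2-pyrone and an alkyne.

The chloro member and the trifluoromethyl member start from one skeleton: a bicycle with two bridgehead atoms, C6 and C10, joined by three bridges of two atoms each. One bridge is the lactone unit of C5 and O7, with C5 also carrying the carbonyl oxygen. Another is C2 and C11, drawn with a double bond, and the remaining bridge is C8 and C3, likewise drawn with a double bond. C10 carries a hydrogen, and C8 carries a cyclopropyl group in both members. The same two bonds break in both reactions: C6-C5 and C10-O7. No bond forms between atoms that were apart. The lactone bridge departs as carbon dioxide, in which C5 remains bonded to O7 and to the carbonyl oxygen. The atoms C6, C2, C11, C10, C3 and C8 remain as a benzene ring. The one group that differs stands on C6: a chlorine atom in the chloro member, a trifluoromethyl group in the trifluoromethyl member. This group therefore sits directly on a reacting atom, the bridgehead at one end of the breaking bond C6-C5. Its neighbour C8 bears the cyclopropyl group, and both substituents stay on these two adjacent ring atoms in the benzene product of each member.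

Each structure is the one optimised at B3LYP-D3(BJ)/def2-SVP, whatever the level of its energy; electronic energy and the gas phase apply to every barrier here; no lower barrier is named where the two lie within 1.0 kcal/mol; both members' barriers are counted from the reactant at its lowest located minimum.

At B3LYP/def2-SVP, the chloro member has a barrier of 13.5 kcal/mol and the trifluoromethyl member one of 14.7 kcal/mol; between the two lies a gap of 1.2 kcal/mol, the chloro member being the lower.

At B3LYP-D3(BJ)/def2-SVP one finds a barrier of 13.0 kcal/mol for the chloro member and of 14.2 kcal/mol for the trifluoromethyl member; the gap is 1.2 kcal/mol, and the lower barrier is the chloro member's.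

From B3LYP/def2-SVP to B3LYP-D3(BJ)/def2-SVP the chloro member's barrier moves by -0.5 kcal/mol and the trifluoromethyl member's by -0.5 kcal/mol: taken as the trifluoromethyl member's barrier less the chloro member's, the gap is +1.2 kcal/mol before the change and after, the same to the tenth.

Across 329 counted pairs of 247 reactions in this class, the sizes of the moves have these medians: 0.3 kcal/mol for a barrier, 0.1 kcal/mol for a gap; for eight of ten gaps the move is 0.3 kcal/mol or less; of the 126 pairs with a called gap at B3LYP/def2-SVP the order is the same at B3LYP-D3(BJ)/def2-SVP for 116, the other way round for none and too close to call for 10; this pair is among those counted.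

Turning to a further pair of the class, the gap at B3LYP-D3(BJ)/def2-SVP is estimated as the gap at B3LYP/def2-SVP, plus or minus 0.3 kcal/mol in eight cases of ten; the barriers themselves move at least twice as far: 0.3 kcal/mol in the median against 0.1 kcal/mol; these numbers leave aside how near either level comes to the truth.

Here the gap moves by 0.0 kcal/mol, which is within the allowance of 0.3 kcal/mol; the chloro member has the lower barrier at B3LYP/def2-SVP and at B3LYP-D3(BJ)/def2-SVP alike: the order holds.

How often such an estimate holds was counted on some computed cases of the class; for further cases it may hold less often.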